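`C(c1ccc2C(=O)N(C[C:8](=[CH2:4])c2c1)Cc1ccc(cc1)C(=O)Nc1c(cccc1)N)(=O)NCCN.C1CCCC[CH:5]1`

The bonds on our board are C4-C5 and C4-C8, and we read them off the reaction as drawn: `C(c1ccc2C(=O)N(C[C:8](=[CH2:4])c2c1)Cc1ccc(cc1)C(=O)Nc1c(cccc1)N)(=O)NCCN.C1CCCC[CH:5]1>>C(NC(=O)c1ccc2c([C:8](CN(Cc3ccc(C(=O)Nc4c(cccc4)N)cc3)C2=O)[CH2:4][CH:5]2CCCCC2)c1)CN`. C4-C5 forms, joining the methylene carbon C4 of the substrate to the radical carbon C5 of the cyclohexyl radical. C4-C8 turns into a single bond. Nothing breaks as drawn. In kind, the step is an attack of a carbon radical at the methylene end of a vinyl arene.

What stands around these atoms? C4 carries two hydrogens, and C8 is its one carbon neighbour. C8 is bonded to an aromatic carbon and to a ring methylene group next to the amide nitrogen. The substrate's lactam-type ring is six-membered and fused to a benzene ring. C5 carries one hydrogen and two carbons of the cyclohexyl ring.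

So we have some open questions. How far apart are C4 and C5 at the saddle point, and what has C4-C8 done there? The transition state has a C4-C5 length of 2.33 Å at the saddle point, beside C4-C8 of length 1.35 Å in the transition structure. What does C4-C8 measure on either side of it? We have a C4-C8 length of 1.33 Å at the reactant end of the path and a C4-C8 distance of 1.49 Å at the path's product end. And C4-C5 itself? Here we have C4-C5 measuring 1.55 Å in the path's last minimum.

Now the energies: what is the barrier, and where does the step finish? For energies, barriers start from the complex of both partners, as gas-phase electronic energy. The geometries and energies were taken from the neural network potential OrbMol v2. The addition comes with a 3.9 kcal/mol barrier. For the whole step the calculation gives a reaction energy of -30.9 kcal/mol, between the path's two minima. The barrier starts from one arrangement and conformer of the partners, and a lower one may exist. The potential approximates ωB97M-V with def2-TZVPD.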